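`CC(C)C[C:4]([C:10](C)=[O:3])=[C:7]=[O:2].C[C:6]#[CH:8]`

Question: given that O3-C6 and C7-C8 form in `CC(C)C[C:4]([C:10](C)=[O:3])=[C:7]=[O:2].C[C:6]#[CH:8]>>CC(C)C[c:4]1[c:10](C)[o:3][c:6](C)[cH:8][c:7]1=[O:2]`, which bonds are broken, and what does each molecule become?

As drawn, from left to right, this step is a [4+2] cycloaddition of an alpha-oxoketene with an alkyne to a 4H-pyran-4-one.

Answer: on the left stands the ketene `C[C:10](=[O:3])[C:4](=[C:7]=[O:2])CC(C)C`, in which C7 is the ketene carbon, with O2 as its oxygen, and C4 is double-bonded to C7. C4 carries an isobutyl group and an acetyl group; C10 is the acetyl carbon, bearing a methyl group, and O3 is the acetyl oxygen. Its partner `[CH:8]#[C:6]C` is propyne, with a methyl group on C6 and a hydrogen on the terminal carbon C8. On the right stands one molecule, `C[c:6]1[cH:8][c:7](=[O:2])[c:4](CC(C)C)[c:10](C)[o:3]1`, with a six-membered ring that holds one oxygen atom. O3 becomes that ring oxygen through its new bond to C6, the methyl-bearing carbon of the alkyne. C7 becomes the ring's ketone carbon through its new bond to C8, the hydrogen-bearing carbon of the alkyne, and O2 stands outside the ring. Each pair of atoms bonded on the left is still bonded on the right, and what is broken is one bond within a multiple bond. O3-C10 drops to a single bond. C4-C7 drops to a single bond. C10-C4 rises to a double bond. C6-C8, a triple bond in propyne, is a double bond in the product.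

The geometries, the harmonic frequencies and the energies all come from one level, B3LYP-D3(BJ)/def2-SVP in the gas phase; throughout this class two molecules become one; a reaction energy here is the product side's energy less the reactant side's, taken between the separate, relaxed molecules of the two sides. This step's reaction energy is -64.9 kcal/mol in electronic energy and -59.4 kcal/mol with zero-point energy: a correction of +5.5 kcal/mol. Zero-point energy is what vibrations hold even at absolute zero; two molecules end as one, so free motion has turned into further vibrations, and the product side holds more zero-point energy. Over all 22,029 computed steps in which two molecules become one, whatever their class, none larger than 28 non-hydrogen atoms, the median of the corrections is +4.5 kcal/mol and four in five fall between +3.4 kcal/mol and +5.6 kcal/mol; where no class is known, add 4.5 kcal/mol to the electronic reaction energy and keep a margin of 1.1 kcal/mol. That count is mostly of cycloadditions, though, and a whole class of any kind can lie outside its margin. Among 277 counted steps of this class the median correction is +5.6 kcal/mol; +5.1 kcal/mol to +6.2 kcal/mol holds four in five; this step's own correction lies inside that range. With the class known, add 5.6 kcal/mol to a further step's electronic reaction energy to get the one with zero-point energy, with a margin of 0.6 kcal/mol, that range's farthest reach from its median; it is the correction's spread that the margin measures: how accurate the reaction energy is at this level is another matter. On this step the coarser rule gives -60.4 kcal/mol against -59.4 kcal/mol computed: 1.0 kcal/mol apart, inside the coarser rule's margin of 1.1 kcal/mol. By the class's median, -64.9 kcal/mol plus 5.6 kcal/mol, the estimate for this step is -59.3 kcal/mol: a gap of 0.1 kcal/mol to the computed -59.4 kcal/mol, inside the class's margin of 0.6 kcal/mol; of the two the class's rule lands nearer.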